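`O=[C:3]1[CH:2]=[C:4](c2ccccn2)[C@@H:1]1Cl`

A: Start with what sits on the atoms. C1 carries a chlorine and a hydrogen, C4 carries a pyridyl group joined through the carbon next to its ring nitrogen, C3 carries the carbonyl oxygen, and C2 carries a hydrogen. The reaction as drawn is `O=[C:3]1[CH:2]=[C:4](c2ccccn2)[C@@H:1]1Cl>>O=[C:3]=[CH:2]/[C:4](c1ccccn1)=[CH:1]\Cl`.

B: How are those four carbons linked on the left?

A: They make up one ring, and that ring has four atoms. Going round it you meet C1, C3, C2, C4 and then C1 again, with C2-C4 as the double bond. On the right the ring is gone. The chain runs C3, C2, C4, C1, with the oxygen still on C3 and the chlorine still on C1.

B: Then which bonds have to change?

A: C3-C1 breaks. C3-C2 rises to a double bond. C4-C1 rises to a double bond as well. C2-C4 drops to a single bond. As drawn, from left to right, this step is an electrocyclic ring opening of a cyclobutenone to a vinylketene.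

B: What would one expect from these structures alone, with no energies in hand?

A: The forecaster reasoned that an intermediate was implausible, since the new pi bonds would be made in the same motion that broke C3-C1. It pictured the two ring termini rotating in the same sense. The path should therefore run through a single transition state in one continuous stage.

B: And the position of that transition state?

A: The forecaster thought that the loss of carbonyl conjugation and the making of a ketene would keep the reaction mildly exothermic or near thermoneutral, so the transition state should sit roughly midway along the coordinate.

B: What did the forecaster make of the substituents?

A: The forecaster expected the pyridyl group to stabilize the transition state through conjugation with the forming C4-C1 double bond. It reasoned that the chlorine on C1 would turn outward, away from the ketene, and that this outward turn would lower the barrier, but it mistook the direction: the drawn product has the chlorine cis to the ketene, so the chlorine turns inward.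

B: Let us go to the calculation. What conventions apply, and what do I watch along the path?

A: For the conventions: energies are given in electronic energy at B3LYP-D3(BJ)/def2-SVP in the gas phase, unless something else is named, and a barrier is counted from the minimum at the reactant end of the path. Also, charges are IAO charges and bond orders are Wiberg bond orders in the IAO basis. The bond to watch is C3-C1, the one ring bond that is lost. Take a point near the foot of the climb and read its length and bond order there. 3% into the stretch of the path in which the bonds change, the electronic energy at B3LYP-D3(BJ)/def2-SVP in the gas phase stands at 12.2 kcal/mol above the minimum at the reactant end of the path; C3-C1 is 1.67 Å long (bond order 0.85).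

B: Now the top of the climb. How high does it stand?

A: The calculation arrives at a barrier in electronic energy above the minimum at the reactant end of the path at B3LYP-D3(BJ)/def2-SVP in the gas phase that comes to 31.7 kcal/mol. Beside it stands a barrier in electronic energy above the minimum at the reactant end of the path at ωB97M-V/def2-TZVP//B3LYP-D3(BJ)/def2-SVP in the gas phase that comes to 34.8 kcal/mol. The blind forecast of 27.0 kcal/mol for the barrier in electronic energy above the minimum at the reactant end of the path at B3LYP-D3(BJ)/def2-SVP in the gas phase came out 4.7 kcal/mol too low.

B: Where on the path does that saddle point lie?

A: The transition state comes at 55% of the stretch of the path in which the bonds change. The blind forecast that the transition state would be central holds: judged by how far the bond changes have come, the transition state is central.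

B: And the breaking bond, where does it reach the middle of its change?

A: C3-C1 reaches half of its change at 48% of the stretch of the path in which the bonds change.

B: Now the shape of the path.

A: The blind forecast that the path would run in one stage holds: along the path the bonds change in one stage.

B: Past the top, what does C3-C1 look like at the far edge of the stretch in which the bonds change, and how does the energy stand there?

A: 100% into the stretch of the path in which the bonds change, the electronic energy at B3LYP-D3(BJ)/def2-SVP in the gas phase stands at 18.5 kcal/mol above the minimum at the reactant end of the path; C3-C1 is 2.53 Å long (bond order 0.10). At 100% of that stretch the path is not yet at its end: the energy there lies 22.8 kcal/mol above the minimum at the product end of the path. The calculation gives a -4.3 kcal/mol reaction energy in electronic energy between the minima at the two ends of the path at B3LYP-D3(BJ)/def2-SVP in the gas phase.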